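`C[C:6](=[O:2])/[C:3](N)=[C:7](\C)O`

Both members share one skeleton, an acetyl group on C3, an amino group on C3 itself, and a methyl group on C7. In the hydroxy member, `C[C:6](=[O:2])/[C:3](N)=[C:7](\C)O`, C7 also carries a hydroxy group. In the amino member, `C[C:6](=[O:2])/[C:3](N)=[C:7](\C)N`, an amino group stands in that place. The varied group thus sits directly on an atom that gains a bond. As drawn, C7-O2 forms, C3-C7 drops to a single bond, C3-C6 rises to a double bond and C6-O2 drops to a single bond. The reacting atoms close a ring of four, giving `CC1=C(N)C(C)(O)O1` and `CC1=C(N)[C@](C)(N)O1`.

From the structures one would expect a polar closure, with O2 attacking as the nucleophile and C7 receiving it. The forecaster reasoned that C7 would take on positive character on the way up while O2 would take on negative character. It reasoned that a stronger lone-pair donor on C7 should steady that positive character. The forecaster judged the amino group to be the stronger donor of the two. The forecaster held that the same donation would also steady the starting material, but it expected the effect at the transition state to weigh more. The amino member was therefore expected to close with the lower barrier, by a clear margin.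

For the energies, barriers are counted from the minimum at the reactant end of the path; unless something else is named they are given in electronic energy, in the gas phase, at ωB97M-V/def2-TZVP//B3LYP-D3(BJ)/def2-SVP. On the order of the two: the blind forecast that the amino member would have the lower barrier holds: the barrier in electronic energy above the minimum at the reactant end of the path at ωB97M-V/def2-TZVP//B3LYP-D3(BJ)/def2-SVP in the gas phase for the amino member, 36.8 kcal/mol, is lower than that for the hydroxy member, 41.8 kcal/mol. The calculation finds that the barrier in electronic energy above the minimum at the reactant end of the path at ωB97M-V/def2-TZVP//B3LYP-D3(BJ)/def2-SVP in the gas phase of the hydroxy member lies 5.0 kcal/mol above that of the amino member. On the size of the difference: the blind forecast of 3.0 kcal/mol for the gap by which the amino member would lie below the other, both barriers taken in electronic energy above the minimum at the reactant end of the path at ωB97M-V/def2-TZVP//B3LYP-D3(BJ)/def2-SVP in the gas phase, came out 2.0 kcal/mol too small, which counts as a hit.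

The group stands on C7. The new bond is the natural place to look next, and the calculation finds that C7-O2 at the transition state of the amino member, 2.00 Å, and that bond at the transition state of the hydroxy member, 2.00 Å, are about the same. As for the position along the path, the transition state is central in both members. For the charges, by bond order is meant the Wiberg bond order in the IAO basis, by charge the IAO charge, at B3LYP-D3(BJ)/def2-SVP. At the carbon that bears the varied group, the charge on C7 at the transition state of the amino member, 0.30 e, is more negative than that at the transition state of the hydroxy member, 0.40 e. At the attacking oxygen, the charge on O2 at the transition state of the hydroxy member, -0.51 e, is more positive than that at the transition state of the amino member, -0.54 e. Where the step ends is the remaining question, and the calculation finds that the reaction energy in electronic energy between the minima at the two ends of the path at ωB97M-V/def2-TZVP//B3LYP-D3(BJ)/def2-SVP in the gas phase for the amino member, 27.4 kcal/mol, and that for the hydroxy member, 27.1 kcal/mol, are about the same. The geometry's own level gives a barrier for the hydroxy member of 45.3 kcal/mol in electronic energy above the minimum at the reactant end of the path at B3LYP-D3(BJ)/def2-SVP in the gas phase. For the other partner it gives a barrier for the amino member of 39.4 kcal/mol in electronic energy above the minimum at the reactant end of the path at B3LYP-D3(BJ)/def2-SVP in the gas phase.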